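Which of these two molecules pays for reaching the saddle point? The question needs the drawing, so start there: `CC(=O)[C:7]#[N+:2][N-:4]C.COC(=O)[C:9]#[N:1]>>COC(=O)[c:9]1[n:4](C)[n:2][c:7](C(C)=O)[n:1]1`. The step drawn here, read from left to right, is a 1,3-dipolar cycloaddition of a nitrile imine to a nitrile. Partner A is `C[N-:4][N+:2]#[C:7]C(C)=O`, which bears N2, N4 and C7, and partner B is `COC(=O)[C:9]#[N:1]`, which bears N1 and C9.

In partner A, the carbon C7 carries an acetyl group and is triple-bonded to N2. N2 is joined to N4, and N4 carries a methyl group. N2 bears a formal positive charge and N4 a formal negative one. In partner B, the carbon C9 carries a methyl ester group and is triple-bonded to N1. Two bonds have to form: C7-N1 and N4-C9. No bond is drawn as breaking. The product is a five-membered ring of three nitrogens and two carbons.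

What has to be known next? How long are the new bonds at the saddle point, how much of each has formed, and which way does charge move between the partners?

The optimised structure has lengths of 2.11 Å for C7-N1 and 2.31 Å for N4-C9 at the transition state. Set beside these stand a C7-N1 distance of 1.36 Å at the product end of the path and an N4-C9 distance of 1.37 Å. Distances leave the bonding open, and a second measure is needed. Charges are IAO charges and bond orders are Wiberg bond orders in the IAO basis. In those terms, C7-N1 stands at 20% of its change in bond order at the transition state, and N4-C9 stands at 14% of its change in bond order. The two forming bonds have made 17% of their change in bond order on average.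

What remains of the drawn triple bonds C7-N2 and N1-C9 at this point? The calculation finds a bond order of 1.98 for C7-N2 and a bond order of 2.63 for N1-C9. What motion carries the structure across? The saddle point has a single imaginary frequency of 290i cm-1. Of the stretching of the two forming bonds in the imaginary mode, C7-N1 makes up 68%.

Where does this structure lie along the path, and does an intermediate stand on the way? The saddle point is early, and the path runs in one stage.

Has charge moved yet, and in which direction? Partner A has given up 0.07 e of charge at the transition state, and partner B has taken up 0.07 e of charge at the transition state. What do the frontier orbitals of the separate partners say? The gap from the HOMO of partner A to the LUMO of partner B at B3LYP-D3(BJ)/def2-SVP, 4.4 eV, is smaller than the gap from the HOMO of partner B to the LUMO of partner A at B3LYP-D3(BJ)/def2-SVP, 7.4 eV.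

Now the energy. Unless something else is named, an energy here is an electronic energy at B3LYP-D3(BJ)/def2-SVP in the gas phase, and a barrier is counted from the separated molecules. How high is the saddle point? The calculation gives a 0.0 kcal/mol barrier in electronic energy above the separated molecules at B3LYP-D3(BJ)/def2-SVP in the gas phase. A second starting point exists, and from it the climb comes out as a 9.2 kcal/mol barrier in electronic energy above the complex of the two partners at B3LYP-D3(BJ)/def2-SVP in the gas phase. Counted from the complex of the two partners the barrier in electronic energy at B3LYP-D3(BJ)/def2-SVP in the gas phase is 9.2 kcal/mol higher than counted from the separated molecules. Keep basis-set superposition in mind: with a double-zeta basis, partners that sit close use each other's basis functions, so the complex and the saddle point both come out a few kcal/mol too low relative to the separated molecules.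

Back to the opening question: who pays? The electronic distortion energy of partner B at B3LYP-D3(BJ)/def2-SVP in the gas phase, 1.5 kcal/mol, is smaller than that of partner A, 14.2 kcal/mol. Against that bill stands an electronic interaction energy of -15.7 kcal/mol between the two distorted partners at the transition state at B3LYP-D3(BJ)/def2-SVP in the gas phase.

Where does the step end? It ends with a reaction energy of -89.9 kcal/mol in electronic energy between the separate, relaxed molecules of the two sides at B3LYP-D3(BJ)/def2-SVP in the gas phase.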